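`Brc1ccc([S@:2]([S:1][CH3:9])=[O:3])cc1>>[CH2:9]=[S:1].Brc1ccc([S:2][OH:3])cc1`

`c1coc([S@@:2]([S:1][CH3:9])=[O:3])n1>>[CH2:9]=[S:1].c1coc([S:2][OH:3])n1`

The pair shown is made of two reactions of a single class: from left to right as drawn, a syn elimination of a thiosulfinate over five centres, giving a thiocarbonyl compound and a sulfenic acid each time.

The single change between the two structures is the group on S2: the 4-bromophenyl member carries a six-membered carbon ring with bromine para to S2, and the oxazol-2-yl member carries a five-membered ring bound to S2 through the carbon between the ring oxygen and the ring nitrogen. On the left-hand side of each reaction stands one molecule, in which S2 bears that group, O3 and S1, while S1 bears the methyl carbon C9 with its hydrogen H9. On the right-hand side of each stand two molecules: the thiocarbonyl compound of C9 and S1, and the sulfenic acid, a chain of the group, S2, O3 and H9. H9-O3 is the new bond. H9-C9 breaks, and S1-S2 breaks. C9-S1 rises to a double bond. O3 is drawn with a double bond to S2 on the left-hand side and with a single bond on the right-hand side. The changed group sits directly on S2, an atom whose bonds change, on both sides of each reaction; on the right-hand side it belongs to the sulfenic acid.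

The reaction energies compared are electronic ones, from the single level B3LYP-D3(BJ)/def2-SVP; the same structures, those optimised in the gas phase, are used in both media; right-hand side less left-hand side, taken between the separate, relaxed molecules of the two sides: that is either member's reaction energy; a difference of 1.0 kcal/mol or less is too close to call; above that, the lower reaction energy is the more negative or less positive one. In the gas phase the 4-bromophenyl member shows a reaction energy of 20.7 kcal/mol, the oxazol-2-yl member one of 14.5 kcal/mol: the oxazol-2-yl member is lower in reaction energy by 6.2 kcal/mol. The 4-bromophenyl member's reaction energy in a conductor-like polarizable continuum model of acetonitrile amounts to 18.4 kcal/mol, the oxazol-2-yl member's to 14.2 kcal/mol: the oxazol-2-yl member is lower in reaction energy by 4.2 kcal/mol. On paper, the oxazol-2-yl member's reaction forwards and the 4-bromophenyl member's backwards add up to an exchange, whose energy is the oxazol-2-yl member's reaction energy less the 4-bromophenyl member's. Putting the conductor-like model of acetonitrile in place of the gas phase shifts the 4-bromophenyl member's reaction energy by -2.3 kcal/mol and the oxazol-2-yl member's by -0.3 kcal/mol: the difference goes from -6.2 kcal/mol to -4.2 kcal/mol, a change of 2.0 kcal/mol. For this class the count runs over 64 pairs, which draw on 51 reactions: the median shift of a reaction energy is 2.3 kcal/mol in size, the median change of a difference 0.5 kcal/mol; eight in ten differences change by 1.2 kcal/mol or less; ranking is possible in the gas phase for 52 pairs: in the conductor-like model of acetonitrile the ranking comes out the same in 47, opposite in none, too close to call in 5; that count includes this pair. For one more pair from the class, the difference in the conductor-like model of acetonitrile can be put equal to the one in the gas phase, a rule that is off by 1.2 kcal/mol or less eight times out of ten; the lower member stays the lower in 47 of 52 pairs that can be ranked; for a single reaction energy the median shift is 2.3 kcal/mol, two times the difference's 0.5 kcal/mol or more; whether the continuum model is right in itself, these counts do not say. In this pair the difference changes by 2.0 kcal/mol, outside the rule's 1.2 kcal/mol; in the gas phase as in the conductor-like model of acetonitrile, the lower reaction energy belongs to the oxazol-2-yl member.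

How often such an estimate holds was counted on some computed cases of the class; for further cases it may hold less often.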